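`C1CC([N+:11]#[C-:9])C1.Cl[c:7]1[n:1][n:8][c:4](Cl)[n:5][n:3]1`

Start with what you can read off the drawing. C4 and C7 each carry a chlorine, and each stands between two ring nitrogens: C7 between N1 and N3, C4 between N5 and N8. The tetrazine is a six-membered ring with four nitrogens. C9 is the terminal carbon of the isocyanide, bonded only to N11, and N11 carries the cyclobutyl group. Here is the reaction as drawn: `C1CC([N+:11]#[C-:9])C1.Cl[c:7]1[n:1][n:8][c:4](Cl)[n:5][n:3]1>>Cl[C@@:7]12[C:9](=[N:11]C3CCC3)[C@@:4](Cl)([N:8]=[N:1]1)[N:5]=[N:3]2`.

As drawn, from left to right, this step is a [4+1] cycloaddition of an isocyanide to a 1,2,4,5-tetrazine.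

What has to change? Two bonds form, C9-C7 and C9-C4, in the same step. N3-N5 and N8-N1 each rise to a double bond. C7-N3, C7-N1, N5-C4 and C4-N8 each drop to a single bond, and C9-N11 goes from a triple to a double bond.

What should you expect from the structures alone? The forecaster reasoned that the isocyanide carbon could give its lone pair to the ring and accept electrons back. The forecaster thought that the two chlorines should make the ring more electron-deficient and weaken its stabilisation, so attack at C4 and C7 should be easy. The forecaster argued that the two new carbon-carbon bonds and the loss of the triple bond should pay well, but that the lost ring stabilisation and the bridged framework should take part of that back. It concluded that the step should run clearly downhill.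

So how high is the barrier? Energies are given in electronic energy at ωB97M-V/def2-TZVP//B3LYP-D3(BJ)/def2-SVP in the gas phase and a barrier is counted from the separated molecules, unless something else is named. The calculation gives a barrier of 13.5 kcal/mol at ωB97M-V/def2-TZVP//B3LYP-D3(BJ)/def2-SVP in the gas phase, in electronic energy, above the separated molecules. As for the climb, the blind forecast of 11.0 kcal/mol for the barrier in electronic energy above the separated molecules at ωB97M-V/def2-TZVP//B3LYP-D3(BJ)/def2-SVP in the gas phase turned out 2.5 kcal/mol too low.

That is one number for this saddle point, and you can quote others. Bring in zero-point energy and you have a barrier of 14.6 kcal/mol at ωB97M-V/def2-TZVP//B3LYP-D3(BJ)/def2-SVP in the gas phase, in electronic energy with zero-point energy, above the separated molecules. Next comes enthalpy, with a barrier of 14.2 kcal/mol at ωB97M-V/def2-TZVP//B3LYP-D3(BJ)/def2-SVP in the gas phase, in enthalpy, above the separated molecules. And free energy? The harmonic treatment brings a barrier of 25.9 kcal/mol at ωB97M-V/def2-TZVP//B3LYP-D3(BJ)/def2-SVP in the gas phase, in free energy (harmonic, 1 atm), above the separated molecules. Treat the low modes after Grimme and you arrive at a barrier of 27.2 kcal/mol at ωB97M-V/def2-TZVP//B3LYP-D3(BJ)/def2-SVP in the gas phase, in free energy (low modes after Grimme, 1 atm), above the separated molecules.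

What about the standard state? The standard state is the reference amount of each species, a fixed pressure for a gas or a fixed concentration for dissolved species, at which a free energy is quoted. Move to the molar reference and the harmonic treatment yields a barrier of 24.0 kcal/mol at ωB97M-V/def2-TZVP//B3LYP-D3(BJ)/def2-SVP in the gas phase, in free energy (harmonic, 1 M), above the separated molecules. The Grimme treatment there yields a barrier of 25.3 kcal/mol at ωB97M-V/def2-TZVP//B3LYP-D3(BJ)/def2-SVP in the gas phase, in free energy (low modes after Grimme, 1 M), above the separated molecules.

Now keep the geometries and swap the method. One set of structures, the saddle point and the minima on both sides as optimised at B3LYP-D3(BJ)/def2-SVP, gives a barrier in electronic energy above the separated molecules in the gas phase of 8.8 kcal/mol at B3LYP-D3(BJ)/def2-SVP, 9.2 kcal/mol at M06-2X/6-31G(d), 7.0 kcal/mol at PBE0-D3(BJ)/def2-TZVP, 14.9 kcal/mol at ωB97X-D/def2-TZVP and 13.5 kcal/mol at ωB97M-V/def2-TZVP. Set each beside the energy from the optimisation itself. Going from B3LYP-D3(BJ)/def2-SVP to M06-2X/6-31G(d)//B3LYP-D3(BJ)/def2-SVP, in electronic energy in the gas phase, moves the barrier, counted from the separated molecules, by 0.4 kcal/mol: the two values count as about the same. Then, going from B3LYP-D3(BJ)/def2-SVP to PBE0-D3(BJ)/def2-TZVP//B3LYP-D3(BJ)/def2-SVP, in electronic energy in the gas phase, lowers the barrier, counted from the separated molecules, by 1.8 kcal/mol. And going from B3LYP-D3(BJ)/def2-SVP to ωB97X-D/def2-TZVP//B3LYP-D3(BJ)/def2-SVP, in electronic energy in the gas phase, raises the barrier, counted from the separated molecules, by 6.1 kcal/mol.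

Where does the step lead? The path closes with a 2.8 kcal/mol reaction energy at ωB97M-V/def2-TZVP//B3LYP-D3(BJ)/def2-SVP in the gas phase, in electronic energy, between the minima at the two ends of the path. The optimisation itself yields a 4.8 kcal/mol reaction energy at B3LYP-D3(BJ)/def2-SVP in the gas phase, in electronic energy, between the minima at the two ends of the path. The calculation also holds a -6.3 kcal/mol reaction energy at ωB97M-V/def2-TZVP//B3LYP-D3(BJ)/def2-SVP in the gas phase, in electronic energy, between the separate, relaxed molecules of the two sides. The blind forecast of -20.0 kcal/mol for the reaction energy in electronic energy between the separate, relaxed molecules of the two sides at ωB97M-V/def2-TZVP//B3LYP-D3(BJ)/def2-SVP in the gas phase turned out 13.7 kcal/mol too low.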